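What stands on and next to the reacting atoms can be read off the step as drawn, `CC[N+:9](=[CH2:3])[O-:6].C[N:5]=[CH2:4]>>CC[N:9]1[CH2:3][N:5](C)[CH2:4][O:6]1`. As drawn, from left to right, this step is a 1,3-dipolar cycloaddition of a nitrone to an imine.

The nitrone `[CH2:3]=[N+:9]([O-:6])CC` carries an ethyl group on N9, and N9 bears the formal positive charge. N9 is doubly bonded to the methylene carbon C3 and singly bonded to O6, which bears the formal negative charge. C3 holds two hydrogens beside its bond to N9. The imine `[CH2:4]=[N:5]C` is neutral as drawn: a methyl group sits on N5, and N5 is doubly bonded to the methylene carbon C4, which also holds two hydrogens. Both reacting carbons are therefore methylene carbons, and each reacting nitrogen carries one alkyl group. Two new bonds are needed. C3-N5 forms, joining the carbon end of the nitrone to the imine nitrogen, and O6-C4 forms, joining the nitrone oxygen to the imine carbon. C3-N9 drops to a single bond, and N5-C4 drops to a single bond. N9-O6 is drawn as a single bond on both sides of the arrow. At the saddle point the reacting atoms form a ring of five atoms, and the transition state is exo. The product `CC[N:9]1[CH2:3][N:5](C)[CH2:4][O:6]1` is a neutral five-membered ring with O6, N9 and N5 as its three heteroatoms: N9 bears the ethyl group, N5 bears the methyl group, C3 stands between the two nitrogens, and C4 stands between N5 and O6.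

On geometries from B3LYP-D3(BJ)/def2-SVP throughout: electronic energies in the gas phase, with barriers from the separated molecules. The barrier of this step: 14.0 kcal/mol at M06-2X/def2-TZVP; 13.7 kcal/mol at ωB97M-V/def2-TZVP; the move, -0.3 kcal/mol. Among the 47 steps of its class computed alike the median move is -0.6 kcal/mol; between -1.1 kcal/mol and -0.2 kcal/mol lie eight of ten: this step lies inside that span. What to allow for on a next step of this class computed alike: 0.5 kcal/mol around the barrier at M06-2X/def2-TZVP with the class's median added, as in eight of ten or more of these steps. This step's own sum, 13.4 kcal/mol, misses its barrier at ωB97M-V/def2-TZVP by 0.3 kcal/mol: within the allowance; with nothing added the two barriers lie 0.3 kcal/mol apart; this step is one of the 47 steps counted.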